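Start with what the drawing alone allows. The azide `COC(=O)[N:4]=[N+:1]=[N-:9]` has three nitrogens in a chain: N4 carries the methyl ester group, N1 stands in the middle, and N9 is the bare terminal atom. The alkene `CN(C)C(=O)[CH:7]=[CH2:6]` has two unlike ends: C7 carries the dimethylamide group and a hydrogen, while C6 is a methylene end. Each end of the azide can meet each end of the alkene, and a ring can close in two ways. What has to be known at the outset is which two bonds form on each way.

The first way is drawn as `COC(=O)[N:4]=[N+:1]=[N-:9].CN(C)C(=O)[CH:7]=[CH2:6]>>COC(=O)[N:4]1[N:1]=[N:9][CH2:6][C@H:7]1C(=O)N(C)C`. Here N4-C7 and N9-C6 form. The amide-bearing carbon ends up next to the ester-bearing nitrogen, and this is the substituted carbon at substituted nitrogen path. The second way is drawn as `COC(=O)[N:4]=[N+:1]=[N-:9].CN(C)C(=O)[CH:7]=[CH2:6]>>COC(=O)[N:4]1[N:1]=[N:9][C@H:7](C(=O)N(C)C)[CH2:6]1`. Here N4-C6 and N9-C7 form, and this is the substituted carbon at terminal nitrogen path. Each product holds a five-membered ring of three nitrogens and two carbons. On either path N4-N1 drops to a single bond, and the carbon-carbon double bond of the alkene drops to a single bond.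

Can the structures alone say anything about the choice between these pairings? The forecaster reasoned that the ester group would pull the lone pair of N4 into its carbonyl. The forecaster reasoned, mistakenly, that N9 would then be the nucleophilic end, which in an azide is the substituted nitrogen, here N4. It reasoned that the amide carbonyl would draw density from the alkene and leave C6 as the electrophilic site. On that mistaken view of N9, it judged that pairing N9 with C6 and N4 with C7 would join the best donor atom to the best acceptor atom. It argued that the other pairing would join what it took for the nucleophilic nitrogen to the less electrophilic carbon. The forecaster expected that the substituted carbon at substituted nitrogen path would have the lower barrier.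

Energies are given in electronic energy at ωB97M-V/def2-TZVP//B3LYP-D3(BJ)/def2-SVP in the gas phase and a barrier is counted from the separated molecules, unless something else is named. On the two barriers, the blind forecast that the substituted carbon at substituted nitrogen path would have the lower barrier does not hold: the barrier in electronic energy above the separated molecules at ωB97M-V/def2-TZVP//B3LYP-D3(BJ)/def2-SVP in the gas phase on the substituted carbon at terminal nitrogen path, 16.5 kcal/mol, and that on the substituted carbon at substituted nitrogen path, 16.4 kcal/mol, are about the same.

What, then, do the two saddle points look like? At each transition state the reacting atoms form a ring of five atoms, and at each a carbonyl group is s-cis to the reacting double bond beside it. How long are the forming bonds? In the optimised structures, N4-C7 at the transition state of the substituted carbon at substituted nitrogen path, 2.18 Å, is longer than N9-C6, 2.03 Å. Turning to the other pairing, N9-C7 at the transition state of the substituted carbon at terminal nitrogen path, 2.25 Å, is longer than N4-C6, 2.10 Å.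

Lengths are distances, and the next thing to ask is how far the bonds have come. For that question, bond orders are Wiberg bond orders in the IAO basis, at B3LYP-D3(BJ)/def2-SVP. In the calculation, the mean share of their change in bond order that the two forming bonds have made at the transition state of the substituted carbon at terminal nitrogen path, 33%, and that at the transition state of the substituted carbon at substituted nitrogen path, 37%, are about the same. The transition state is early in both paths.

What of the gap between the two barriers, taken on its own? Computed side by side, the barrier in electronic energy above the separated molecules at ωB97M-V/def2-TZVP//B3LYP-D3(BJ)/def2-SVP in the gas phase of the substituted carbon at substituted nitrogen path and that of the substituted carbon at terminal nitrogen path lie 0.1 kcal/mol apart, which counts as about the same. The substituted carbon at substituted nitrogen path and the substituted carbon at terminal nitrogen path lie too close to name a winner.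

Does anything at the saddle points set the two paths apart? The balance between the two forming bonds is the quantity to ask for, and synchronicity is its measure. The synchronicity at the transition state of the substituted carbon at terminal nitrogen path, 0.94, is larger than that at the transition state of the substituted carbon at substituted nitrogen path, 0.85. On the path that forms N4-C6 and N9-C7, one fact can be added: N4-C6 and N9-C7 are about equally far along at the transition state of the substituted carbon at terminal nitrogen path.

And the far end of each path? The two products hold the same ring atoms with the groups on different positions, and the question is where each product lies. The reaction energy in electronic energy between the separate, relaxed molecules of the two sides at ωB97M-V/def2-TZVP//B3LYP-D3(BJ)/def2-SVP in the gas phase on the substituted carbon at terminal nitrogen path, -32.3 kcal/mol, and that on the substituted carbon at substituted nitrogen path, -32.1 kcal/mol, are about the same.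

One check remains for a sceptic: how do the two barriers look at the level used for the geometries? The barrier in electronic energy above the separated molecules at B3LYP-D3(BJ)/def2-SVP in the gas phase on the substituted carbon at terminal nitrogen path, 9.5 kcal/mol, and that on the substituted carbon at substituted nitrogen path, 9.0 kcal/mol, are about the same.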